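`Cl[C:4]#[N+:1][N-:6]c1ccccc1.CS[C:8]#[CH:9]`

Chlorine sits on C4 in `Cl[C:4]#[N+:1][N-:6]c1ccccc1`, and C4 is triply bonded to N1, the atom with the formal positive charge. N6, next to N1, carries the formal negative charge and a phenyl ring. In `CS[C:8]#[CH:9]` a methylthio group sits on C8, and C8 is triply bonded to C9, which carries one hydrogen. The three atoms C4, N1 and N6 form a chain with C4 and N6 at its ends, and C8 and C9 are the two ends of the triple bond. The whole change as drawn is `Cl[C:4]#[N+:1][N-:6]c1ccccc1.CS[C:8]#[CH:9]>>CS[c:8]1[c:4](Cl)[n:1][n:6](-c2ccccc2)[cH:9]1`.

Reading across the arrow, two bonds form: C4-C8 and N6-C9. Each joins an end of the chain to an end of the triple bond. C4 keeps its chlorine, C8 its methylthio group, N6 its phenyl ring and C9 its hydrogen. The drawn product, `CS[c:8]1[cH:9][n:6](-c2ccccc2)[n:1][c:4]1Cl`, holds a new ring of five atoms, which runs C4, N1, N6, C9, C8 and back to C4. As drawn, from left to right, this step is a 1,3-dipolar cycloaddition of a nitrile imine to an alkyne.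

What is open is how this change runs along the path: where the transition state lies, how high it stands, and what the distances C4-C8 and N6-C9 are at points along the way. Two conventions come in here. Here the level is B3LYP-D3(BJ)/def2-SVP in the gas phase, energies are told in electronic energy and a barrier is measured from the complex of the two partners, save where something else is named. Further, the bond orders are of Wiberg's kind, in the IAO basis.

The atoms to look at are C4 and C8, and N6 and C9. In the calculation, the point at 2% of the stretch of the path in which the bonds change has an electronic energy at B3LYP-D3(BJ)/def2-SVP in the gas phase of 4.7 kcal/mol above the complex of the two partners, with 2.66 Å for C4-C8 (bond order 0.07), 2.64 Å for N6-C9 (0.07).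

Where does the transition state lie? The transition state comes at 22% of the stretch of the path in which the bonds change.

How high does it stand? The calculation gives a barrier of 6.2 kcal/mol at B3LYP-D3(BJ)/def2-SVP in the gas phase, in electronic energy, above the complex of the two partners. Beside it stands a barrier of 8.1 kcal/mol at ωB97M-V/def2-TZVP//B3LYP-D3(BJ)/def2-SVP in the gas phase, in electronic energy, above the complex of the two partners.

Is this transition state early or late? Early or late is judged here by the bond orders: on average the two forming bonds have come 14% of their way at the transition state (early under 40%, late over 60%), which makes it early; the place on the way, in per cent of the stretch, is a second measure.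

Along the path the bonds change in one stage. Then the atoms to look at are once more C4 and C8, and N6 and C9. On the computed path, the point at 75% of the stretch of the path in which the bonds change has an electronic energy at B3LYP-D3(BJ)/def2-SVP in the gas phase of 43.8 kcal/mol below the complex of the two partners, with 1.66 Å for C4-C8 (bond order 0.97), 1.79 Å for N6-C9 (0.86).

At 75% of that stretch the path is not yet at its end: the energy there lies 62.8 kcal/mol above the minimum at the product end of the path. The step as a whole has a reaction energy of -106.6 kcal/mol at B3LYP-D3(BJ)/def2-SVP in the gas phase, in electronic energy, between the minima at the two ends of the path.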